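As drawn, a methyl ester group sits on each reacting carbon and a methyl group on one reacting nitrogen: `COC(=O)[C:3]#[N+:8][N-:9]C.COC(=O)[C:1]#[N:7]>>COC(=O)[c:3]1[n:8][n:9](C)[c:1](C(=O)OC)[n:7]1`. As drawn, from left to right, this step is a 1,3-dipolar cycloaddition of a nitrile imine to a nitrile. The nitrile imine `C[N-:9][N+:8]#[C:3]C(=O)OC` is an open chain of three reacting atoms: C3 is triply bonded to N8, and N8 is singly bonded to N9. N8 carries a formal positive charge and N9 a formal negative charge. The ester group stands on C3, at one end of the chain, and the methyl group on N9, at the other end. The nitrile `COC(=O)[C:1]#[N:7]` brings two reacting atoms, C1 and N7, joined by a triple bond; C1 bears an ester group of its own, and N7 is a terminal nitrogen with no substituent. Two bonds form, and each joins an end of the chain to an end of the nitrile: C3-N7 links the ester-bearing carbon of the chain to the nitrile nitrogen, and N9-C1 links the methylated nitrogen to the nitrile carbon. The bonds drawn as triple at C3-N8 and N7-C1 are triple no longer in the product. What is new in `COC(=O)[c:3]1[n:7][c:1](C(=O)OC)[n:9](C)[n:8]1` is a five-membered ring of two carbons and three nitrogens, uncharged as drawn, in which C3 and C1 each bear an ester group and N9 bears the methyl group. In this class two molecules meet at the saddle point; level, geometries and harmonic frequencies: B3LYP-D3(BJ)/def2-SVP; ideal gases, 298.15 K, 1 atm each; barriers count from the separated molecules. A free energy of activation holds more than the electronic barrier: the changes in zero-point energy and thermal enthalpy, and the entropy change times minus the temperature. In electronic energy the barrier is 2.0 kcal/mol, in free energy 14.6 kcal/mol: this step's correction comes to +12.6 kcal/mol. At the saddle point the two partners travel and tumble as one body; the free motion that is lost shows in the entropy term, +12.3 kcal/mol by itself. The class is counted over 39 steps: their median correction is +13.2 kcal/mol, and four in five of them fall between +12.2 kcal/mol and +14.0 kcal/mol; the step told here lies inside that range. On a further step of the class add 13.2 kcal/mol to the electronic barrier and keep a margin of 1.0 kcal/mol: that held in at least four of five counted steps. Here: 15.2 kcal/mol by the sum, 14.6 kcal/mol by the calculation: 0.6 kcal/mol apart, inside the margin.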